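What has to happen in `C/[N:1]=[CH:5]/[CH:8]=[CH:3]\[O:7][C:4](=O)c1cccc(Cl)c1>>C[N:1](/[CH:5]=[CH:8]\[CH:3]=[O:7])[C:4](=O)c1cccc(Cl)c1`, and how high is the barrier for it?

N1-C4 forms and O7-C4 breaks: those are the two bonds to make and break. The step drawn here, read from left to right, is a 1,5-shift of an acyl group from oxygen to nitrogen.

Start with the reactant. It is an open chain that runs from a methyl group through N1, C5, C8 and C3 to O7. N1 bears the methyl group and a double bond to C5: that end of the chain is an imine, and N1 carries no hydrogen. C5 bears one hydrogen and a single bond to C8. C8 and C3, each with one hydrogen, share a carbon-carbon double bond, and as drawn C5 and O7 stand cis across it. C3 bears O7, and O7 bears C4: that end of the chain is an enol ester.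

The acyl carbon C4 has three partners in the reactant: O7, its carbonyl oxygen and a benzene ring. That ring carries a chlorine meta to C4. Neither the bond to the carbonyl oxygen nor the bond to the ring is among the bonds that change.

Four bonds of the chain change their order. N1-C5 drops to a single bond, C5-C8 rises to a double bond, C8-C3 drops to a single bond and C3-O7 rises to a double bond.

The product is an isomer of the reactant, and neither structure bears a formal charge. One end of its chain is now an amide, with N1 bearing the methyl group, C5 and C4. The other end is an aldehyde, with C3 bearing O7 and one hydrogen. Across the new C5-C8 double bond, N1 and C3 stand cis.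

Gas phase, electronic energies, barriers from the reactant at its lowest located minimum; the geometries come from B3LYP-D3(BJ)/def2-SVP. At B3LYP-D3(BJ)/def2-SVP this step's barrier is 12.1 kcal/mol, at B3LYP-D3(BJ)/def2-TZVP 14.3 kcal/mol: a move by +2.2 kcal/mol. For that change the class's median is +1.9 kcal/mol over 96 steps computed alike; eight of ten lie between +0.8 kcal/mol and +2.5 kcal/mol; this step lies inside that span. A next step of this class computed alike: its barrier at B3LYP-D3(BJ)/def2-SVP plus the class's median, give or take 1.1 kcal/mol, is what to expect at B3LYP-D3(BJ)/def2-TZVP: it held in eight of ten or more of these steps. For this step the sum is 14.0 kcal/mol and the barrier at B3LYP-D3(BJ)/def2-TZVP 14.3 kcal/mol: 0.3 kcal/mol apart, within the allowance; with nothing added the two barriers lie 2.2 kcal/mol apart; this step is itself among the 96 steps counted.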